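How high is the barrier of `C(c1c(cccc1)F)n1c(C#N)cc(n1)-c1n[c:5](c(cn1)F)[O-:7].[Br:1][CH2:3]C=C>>[c:5]1([O:7][CH2:3]C=C)nc(-c2cc(n(Cc3ccccc3F)n2)C#N)ncc1F.[Br-:1]`, and how long are O7-C3 and C3-Br1 at the saddle point?

The forecaster pictured a backside attack of O7 on the allylic carbon C3 with bromide leaving. It judged the anion a poor nucleophile for an oxyanion. It reasoned that the charge would spread into the ring nitrogens and toward the fluorine-bearing carbon next to C5. The forecaster argued that the ring fluorine and the cyano-bearing pyrazole would weaken the oxygen further. That should raise the barrier above that of a simple phenoxide. Little driving force was expected, since the delocalized anion should be nearly as stable as bromide. The forecaster judged the allylic carbon unhindered. The vinyl group should stabilize the trigonal carbon of the transition state, and bromide should be a good leaving group. The forecaster expected a small free energy correction, with a slight increase from lost soft modes. It concluded that a weak nucleophile and a modest driving force should give a roughly central, slightly late transition state.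

In the substrate, O7 carries the negative charge and is bonded to C5. In the allyl bromide, C3 is the methylene carbon that bears Br1. As drawn, O7-C3 forms and C3-Br1 breaks, and bromide is the second product.

The change drawn is a displacement of halide from an alkyl halide by an aryloxide.

Both energies and geometries were produced by a neural network potential, OrbMol v2. Here, gas-phase free energy (low modes after Grimme, 1 atm and 298 K) is meant, counted from the complex of the two partners, unless noted.

For this step the calculation shows a 15.9 kcal/mol barrier. The blind forecast of 17.0 kcal/mol for the barrier turned out 1.1 kcal/mol too high. The barrier rests on a single starting conformer.

What remains is the transition state itself. For what comes next, Wiberg bond orders and charges are from GFN2-xTB. Between the two partners, the substrate has given up charge at the saddle point, and the allyl bromide has taken up charge at the transition state. The computed saddle point shows O7-C3 with a bond order of 0.29 in the transition state, C3-Br1 with a bond order of 0.47 and C5-O7 with a bond order of 1.43.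

Now the distances. On the oxygen side, the product has O7-C3 at 1.45 Å at the end of the path, and the saddle point has O7-C3 measuring 2.05 Å at the transition state. The guess of 1.98 Å for O7-C3 proved 0.07 Å too short. On the bromine side, the reactant carries C3-Br1 at 1.98 Å in the path's first minimum, and the saddle point shows C3-Br1 of length 2.49 Å at the transition state. The guess of 2.38 Å for C3-Br1 lay 0.11 Å too short. The potential imitates ωB97M-V/def2-TZVPD.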